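Let us put the step on the board: `F[C:5](=[CH:4]/[CH3:7])/[CH:2]=[CH:6]/c1ccccc1>>F/[C:5]([CH:4]=[CH2:7])=[CH:2]/[CH2:6]c1ccccc1`. We read it along the carbon chain. C7 is a methyl carbon on C4, C4 is double-bonded to C5, and C5 carries the fluorine. C2 is joined to C5 and double-bonded to C6, and C6 carries the phenyl ring. On the right of the arrow, H7 has moved from C7 to C6, across the five carbons of the chain. The drawing asks for one new bond and one lost one: H7-C6 forms and H7-C7 breaks. The double bonds shift along the chain as well. C7-C4 rises to a double bond, and C5-C2 rises to a double bond. C4-C5 drops to a single bond, and C2-C6 drops to a single bond.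

The step drawn here, read from left to right, is a [1,5]-sigmatropic hydrogen shift.

Now the questions for the afternoon. How high is the saddle point of this shift? How much does that height depend on the kind of energy we quote? And how far does it move when we keep the geometries and change the level?

Before we write down a number, we need a convention: unless the sentence names something else, read every energy as electronic energy at ωB97M-V/def2-TZVP on geometries from B3LYP-D3(BJ)/def2-SVP in the gas phase and every barrier as measured from the reactant at its lowest located minimum. For the bare electronic energy, the calculation finds a 41.1 kcal/mol barrier above the reactant at its lowest located minimum, in electronic energy at ωB97M-V/def2-TZVP//B3LYP-D3(BJ)/def2-SVP in the gas phase.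

We take the kinds of energy one at a time from there. The next entry on the board is a 38.2 kcal/mol barrier above the reactant at its lowest located minimum, in electronic energy with zero-point energy at ωB97M-V/def2-TZVP//B3LYP-D3(BJ)/def2-SVP in the gas phase. Then comes a 37.4 kcal/mol barrier above the reactant at its lowest located minimum, in enthalpy at ωB97M-V/def2-TZVP//B3LYP-D3(BJ)/def2-SVP in the gas phase. Free energy is the next entry, with a 39.5 kcal/mol barrier above the reactant at its lowest located minimum, in free energy (harmonic, 1 atm) at ωB97M-V/def2-TZVP//B3LYP-D3(BJ)/def2-SVP in the gas phase.

In the treatment after Grimme, each vibration's entropy lies between that of a harmonic oscillator and that of a free rotor, the softer the vibration the closer to the rotor, while zero-point energy and enthalpy stay harmonic. With that treatment we write down a 39.3 kcal/mol barrier above the reactant at its lowest located minimum, in free energy (low modes after Grimme, 1 atm) at ωB97M-V/def2-TZVP//B3LYP-D3(BJ)/def2-SVP in the gas phase.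

The standard state is the remaining switch on the board. The harmonic entry becomes a 39.5 kcal/mol barrier above the reactant at its lowest located minimum, in free energy (harmonic, 1 M) at ωB97M-V/def2-TZVP//B3LYP-D3(BJ)/def2-SVP in the gas phase. The entry with the low modes treated after Grimme becomes a 39.3 kcal/mol barrier above the reactant at its lowest located minimum, in free energy (low modes after Grimme, 1 M) at ωB97M-V/def2-TZVP//B3LYP-D3(BJ)/def2-SVP in the gas phase.

What about the level of theory? Level after level on the same structures (the saddle point and the minima on both sides, from B3LYP-D3(BJ)/def2-SVP), the barrier in electronic energy above the reactant at its lowest located minimum in the gas phase reads 39.5 kcal/mol at B3LYP-D3(BJ)/def2-SVP, 42.0 kcal/mol at M06-2X/6-31G(d), 40.4 kcal/mol at ωB97X-D/6-311+G(d,p), 40.2 kcal/mol at ωB97X-D/def2-SVP and 41.1 kcal/mol at ωB97M-V/def2-TZVP.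

That leaves three comparisons against the level of the geometries. With B3LYP-D3(BJ)/def2-SVP as the reference, M06-2X/6-31G(d)//B3LYP-D3(BJ)/def2-SVP gives a barrier, counted from the reactant at its lowest located minimum, that is 2.5 kcal/mol higher, in electronic energy in the gas phase. With B3LYP-D3(BJ)/def2-SVP as the reference, ωB97X-D/6-311+G(d,p)//B3LYP-D3(BJ)/def2-SVP moves the barrier, counted from the reactant at its lowest located minimum, by no more than 0.9 kcal/mol, in electronic energy in the gas phase: the two values count as about the same. With B3LYP-D3(BJ)/def2-SVP as the reference, ωB97X-D/def2-SVP//B3LYP-D3(BJ)/def2-SVP moves the barrier, counted from the reactant at its lowest located minimum, by no more than 0.7 kcal/mol, in electronic energy in the gas phase: the two values count as about the same.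

And where does the path end? The step has a 4.6 kcal/mol reaction energy between the minima at the two ends of the path, in electronic energy at ωB97M-V/def2-TZVP//B3LYP-D3(BJ)/def2-SVP in the gas phase. It also shows a 7.5 kcal/mol reaction energy between the minima at the two ends of the path, in electronic energy at B3LYP-D3(BJ)/def2-SVP in the gas phase.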